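`[H]/N=[CH:5]/[O:9][NH:4]C(=C)C`

The bonds to be made and broken are N4-C5 and C5-O9: what does the step `[H]/N=[CH:5]/[O:9][NH:4]C(=C)C>>[H]/N=[CH:5]/[N@H+:4](C(=C)C)[O-:9]` do to its atoms, and what margin belongs to the barrier of a further step of its class? Sorted by what happens to the bonds, this step stands with steps that start from one molecule, from two public data sets, recomputed at one level, in which likewise a carbon-nitrogen bond forms and a carbon-oxygen bond breaks. In the steps of one class the same bonds change and the same ones share an atom; the members have at most 10 non-hydrogen atoms.

The reactant is one open-chain molecule, and all of its atoms are formally neutral. At one end stands an imine nitrogen, which carries a hydrogen and a double bond to C5. C5 bears a hydrogen of its own and a single bond to O9. O9 has two neighbours, C5 and N4, and so links the imine part of the molecule to the amine part. N4 bears a hydrogen and an isopropenyl group, attached through the alkene carbon that also holds a methyl group and a double bond to a methylene end. The reacting atoms are therefore three neighbours in a row, C5, O9 and N4, and the step joins the two outer ones. N4-C5 forms and C5-O9 breaks. The new bond gives C5 two nitrogen neighbours. N4 now bears four groups, is drawn as a stereocentre and carries a formal positive charge, while O9, bonded to N4 alone, carries a formal negative charge. The product is an isomer of the reactant.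

In this class one molecule passes through the saddle point; its barriers here are measured from the minimum at the reactant end of the path, at B3LYP-D3(BJ)/def2-SVP, on that level's own geometries and harmonic frequencies, the gas ideal at 1 atm, 298.15 K. To reach a free energy of activation the electronic barrier is corrected for zero-point energy, for thermal enthalpy and, through minus the temperature times its change, for entropy. A correction of -0.7 kcal/mol leads from this step's barrier of 50.3 kcal/mol in electronic energy to 49.6 kcal/mol in free energy. In the 111 steps counted for this class the median correction is -1.6 kcal/mol, four in five from -2.4 kcal/mol to -0.5 kcal/mol; this step's correction lies inside that range. Taking 1.6 kcal/mol off the electronic barrier of each of these steps gave the one in free energy to within 1.1 kcal/mol in at least four cases in five: the margin to keep. For this step the median correction gives 48.7 kcal/mol, the computed barrier 49.6 kcal/mol: a gap of 0.9 kcal/mol, inside the margin.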